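The groups at the reacting atoms can be read off the drawing of the reaction, `Fc1ccccc1[C:9]#[N+:3][S-:4].CO[C:5]#[C:7]C>>CO[c:5]1[c:9](-c2ccccc2F)[n:3][s:4][c:7]1C`. As drawn, from left to right, this step is a 1,3-dipolar cycloaddition of a nitrile sulfide to an alkyne.

One molecule is the nitrile sulfide. Its reacting atoms form a chain of three: C9 is triply bonded to N3, and N3 is singly bonded to S4. The formal positive charge stands on N3 and the formal negative charge on S4. S4 is the end of the chain and bears no other group. C9 bears one group, a phenyl ring joined to it through one ring carbon. A ring carbon next to that point of attachment bears fluorine, and the other ring carbon next to it bears hydrogen.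

The other molecule is the alkyne, with its triple bond between C5 and C7. The two ends of this triple bond are differently substituted, and neither bears hydrogen. C5 bears a methoxy group, bonded through its oxygen atom, and C7 bears a methyl group.

The labels pair the two molecules in one specific way. The aryl-bearing C9 meets the methoxy-bearing C5, and the sulfur end S4 meets the methyl-bearing C7. Two bonds form, C9-C5 and S4-C7. C9-N3 and C5-C7, each drawn as a triple bond in its reactant, are both drawn as ring bonds in the product. No bond is marked as breaking, and every atom of both molecules is present in the product.

What is new in the product is a five-membered ring of C5, C9, N3, S4 and C7. C5 bears the methoxy group, C9 the fluorinated aryl group and C7 the methyl group, while N3 and S4 bear no substituent and no formal charge.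

In this class two molecules meet at the saddle point; level, geometries and harmonic frequencies: B3LYP-D3(BJ)/def2-SVP, gas phase; both barriers count from the separated molecules. Zero-point energy is what a molecule's vibrations keep at absolute zero; a barrier takes in its change from starting point to saddle point. This reaction's barrier: 9.6 kcal/mol in electronic energy, 10.2 kcal/mol with zero-point energy; the correction is +0.6 kcal/mol. 337 reactions of the class are counted: their median correction is +0.5 kcal/mol, and four of five run from +0.3 kcal/mol to +0.8 kcal/mol. What to try on a further reaction of the class: add 0.5 kcal/mol, allow a margin of 0.3 kcal/mol; at least four cases in five stayed inside that. 9.6 kcal/mol plus 0.5 kcal/mol makes 10.1 kcal/mol; computed: 10.2 kcal/mol; the gap, 0.1 kcal/mol, lies inside the margin.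

How often such an estimate holds was counted on some computed cases of the class; for further cases it may hold less often.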